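A: Start with what is drawn. The reactant `F/[CH:6]=[CH:9]\[CH2:7][O:5][CH:3]=[CH2:1]` has a vinyl group, C1 and C3, on the oxygen O5. O5 carries the methylene C7, and C7 is joined to the alkene C9 and C6. The fluorine sits on C6, the outer end of that alkene.

B: And the product?

A: It is `F[C@@H:6]([CH2:1][CH:3]=[O:5])[CH:9]=[CH2:7]`. C1-C6 forms and O5-C7 breaks. C3-O5 rises to a double bond, giving the aldehyde group, and C7-C9 rises to a double bond, giving a terminal vinyl group. C1-C3 drops to a single bond, and C9-C6 drops to a single bond. C6 keeps its fluorine and becomes a stereocentre.

B: What shape do the reacting atoms take at the transition state?

A: A ring of six atoms, a chair.

B: Before any numbers, what would one say from the structures alone?

A: A forecaster who saw only the structures expected a single stage with no intermediate. The forecaster reasoned, mistakenly, that the lone pair on oxygen would support the positive character arising as the carbon-oxygen bond loosens; any such character falls on the allyl fragment that the oxygen is leaving, while the oxygen's side becomes enolate-like. It reasoned further that the fluorine would pull density from C6 and so should hold back the carbon-carbon bonding. The oxygen-carbon bond was therefore expected to change ahead of the carbon-carbon bond.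

B: And the height and the position of the top?

A: The forecaster thought that the fluorine would push the barrier up a little, while it thought that a favourable reaction energy would pull the other way. The barrier was therefore expected to stay close to that of the unsubstituted ether. The transition state was expected to be central.

B: Then set the conventions and walk the path.

A: For the energies, unless something else is named, an energy here is an electronic energy at B3LYP-D3(BJ)/def2-SVP in the gas phase, and a barrier is counted from the minimum at the reactant end of the path. For the bonds, bond orders are Wiberg bond orders in the IAO basis.

B: Where is the top?

A: On the way from reactant to product, the transition state lies at 40% of the stretch of the path in which the bonds change. The climb comes out as a barrier in electronic energy above the minimum at the reactant end of the path at B3LYP-D3(BJ)/def2-SVP in the gas phase that comes to 27.2 kcal/mol. On the same geometry the second method yields a barrier in electronic energy above the minimum at the reactant end of the path at ωB97M-V/def2-TZVP//B3LYP-D3(BJ)/def2-SVP in the gas phase that comes to 32.0 kcal/mol.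

B: How does that sit with the estimate?

A: On the height, the blind forecast of 29.0 kcal/mol for the barrier in electronic energy above the minimum at the reactant end of the path at B3LYP-D3(BJ)/def2-SVP in the gas phase came out 1.8 kcal/mol too high, which counts as a hit. The blind forecast that the transition state would be central holds: judged by how far the bond changes have come, the transition state is central.

B: Now look at the two sigma bonds just past the top. How long are they, and what are their bond orders?

A: There, 50% into the stretch of the path in which the bonds change, the electronic energy at B3LYP-D3(BJ)/def2-SVP in the gas phase stands at 25.8 kcal/mol above the minimum at the reactant end of the path; C1-C6 is 2.21 Å long (bond order 0.44), O5-C7 is 2.03 Å long (0.30).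

B: Next I would go to the product end and ask where the carbon-carbon distance and the oxygen-carbon distance have settled, and where the energy stands.

A: In the calculation, 98% into that stretch the energy stands at -3.8 kcal/mol; C1-C6 is 1.63 Å long (bond order 0.91), O5-C7 is 2.41 Å long (0.04).

B: Does the path show one stage or several?

A: Regarding its shape, the blind forecast that the path would run in one stage holds: along the path the bonds change in one stage.

B: That leaves the sequence of the two sigma bonds. What can be placed on each?

A: At the top itself, O5-C7 is further along than C1-C6 at the transition state. Measured along the path, O5-C7 reaches half of its change at 37% of the stretch of the path in which the bonds change, and C1-C6 reaches half of its change at 54% of that stretch.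

B: And the verdict on the sequence?

A: As to that, the blind forecast that O5-C7 would change before C1-C6 along the path has the numbers leaning in its favour: they put O5-C7 ahead, though not by enough on every measure for a firm call.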